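I start with what is drawn. Fluoride, `[F-]`, meets a bromide. In the propargyl member the bromide is `C#CCBr`, in the 4-methylbenzyl member it is `Cc1ccc(CBr)cc1`. The whole event, for the propargyl case, is `[F-:6].C#C[CH2:3][Br:5]>>C#C[CH2:3][F:6].[Br-:5]`. C3 is a methylene carbon in both. F6-C3 forms. C3-Br5 breaks. The one thing that changes is the group next to C3, on the carbon that bears Br5. In one member that neighbour is a terminal alkyne. In the other it is a benzene ring with a methyl group at the position opposite the methylene. The change sits next to a reacting atom, not on one.

Before any number, I note what a forecaster who saw only the structures made of this. The forecaster reasoned that the unsaturated neighbour would overlap with the orbital on C3 at the saddle point in both members. It reasoned that the ring with its methyl group would steady positive character at C3, and that the alkyne would do so to a weaker degree. The forecaster argued that fluoride would be drawn to the terminal alkyne hydrogen in the starting complex, and that this would add to the propargyl barrier since the climb is counted from that complex. The forecaster expected the 4-methylbenzyl member to have the lower barrier.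

I fix the convention: barriers are counted from the complex of the two partners; the geometries were optimised in that medium too; unless something else is named they are given in electronic energy, in a conductor-like polarizable continuum model of acetonitrile, at ωB97M-V/def2-TZVP//B3LYP-D3(BJ)/ma-def2-SVP (with p functions on hydrogen). The blind forecast that the 4-methylbenzyl member would have the lower barrier holds: the barrier in electronic energy above the complex of the two partners at ωB97M-V/def2-TZVP//B3LYP-D3(BJ)/ma-def2-SVP (with p functions on hydrogen) in a conductor-like polarizable continuum model of acetonitrile for the propargyl member, 13.0 kcal/mol, is higher than that for the 4-methylbenzyl member, 8.1 kcal/mol. As for the size of the gap, the blind forecast of 3.0 kcal/mol for the gap by which the 4-methylbenzyl member would lie below the other, both barriers taken in electronic energy above the complex of the two partners at ωB97M-V/def2-TZVP//B3LYP-D3(BJ)/ma-def2-SVP (with p functions on hydrogen) in a conductor-like polarizable continuum model of acetonitrile, came out 1.9 kcal/mol too small, which counts as a hit. I commit to the difference itself: the barrier in electronic energy above the complex of the two partners at ωB97M-V/def2-TZVP//B3LYP-D3(BJ)/ma-def2-SVP (with p functions on hydrogen) in a conductor-like polarizable continuum model of acetonitrile of the 4-methylbenzyl member lies 4.9 kcal/mol below that of the propargyl member.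

Now I go to the two saddle points. I need a convention for charges and for bond progress: charges are IAO charges and bond orders are Wiberg bond orders in the IAO basis, at B3LYP-D3(BJ)/ma-def2-SVP (with p functions on hydrogen). I take the new bond to begin with. In the optimised structures, F6-C3 at the transition state of the 4-methylbenzyl member, 2.25 Å, is longer than that bond at the transition state of the propargyl member, 2.11 Å. Then the bond to the leaving group, where C3-Br5 at the transition state of the 4-methylbenzyl member, 2.48 Å, is longer than that bond at the transition state of the propargyl member, 2.43 Å. On the position along the path, the transition state is early in both members. Within one member I can set the two bonds against each other: C3-Br5 is further along than F6-C3 at the transition state of the 4-methylbenzyl member.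

Next the leaving group's charge. The calculation finds that the charge on Br5 at the transition state of the 4-methylbenzyl member, -0.60 e, is more negative than that at the transition state of the propargyl member, -0.55 e. C3 itself carries a charge of -0.09 e on C3 at the transition state of the propargyl member, and in the other member there is a charge of -0.07 e on C3 at the transition state of the 4-methylbenzyl member. Then the nucleophile: the charge on F6 at the transition state of the propargyl member, -0.79 e, is more positive than that at the transition state of the 4-methylbenzyl member, -0.85 e.

Where does each step end? At the far end of the path, the reaction energy in electronic energy between the minima at the two ends of the path at ωB97M-V/def2-TZVP//B3LYP-D3(BJ)/ma-def2-SVP (with p functions on hydrogen) in a conductor-like polarizable continuum model of acetonitrile for the propargyl member, -25.1 kcal/mol, is higher than that for the 4-methylbenzyl member, -29.2 kcal/mol.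

I also look at the geometry's own level. There the propargyl member has a barrier of 11.7 kcal/mol in electronic energy above the complex of the two partners at B3LYP-D3(BJ)/ma-def2-SVP (with p functions on hydrogen) in a conductor-like polarizable continuum model of acetonitrile for the propargyl member. The 4-methylbenzyl member has a barrier of 7.4 kcal/mol in electronic energy above the complex of the two partners at B3LYP-D3(BJ)/ma-def2-SVP (with p functions on hydrogen) in a conductor-like polarizable continuum model of acetonitrile for the 4-methylbenzyl member.

Which charge on F6 goes with the lower barrier in this pair?

In this pair the lower barrier in electronic energy above the complex of the two partners at ωB97M-V/def2-TZVP//B3LYP-D3(BJ)/ma-def2-SVP (with p functions on hydrogen) in a conductor-like polarizable continuum model of acetonitrile goes with the more negative charge on F6 at the transition state.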